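On seeing `c1cc([C:3]([S:9][CH2:2][CH:8]=[CH2:1])=[CH2:4])ccn1` beside `c1cc([C:3](=[S:9])[CH2:4][CH2:1][CH:8]=[CH2:2])ccn1`, the forecaster pictured a single pericyclic shift of the allyl group from sulfur to carbon. That much can be checked against the drawings. In the reactant S9 carries the allyl chain through C2, and C3 carries both the pyridyl ring and the methylene end C4. In the product C4 is joined to C1, S9 is doubly bonded to C3, and the remaining double bond lies between C8 and C2. So C4-C1 forms and S9-C2 breaks. The reacting atoms make a ring of six at the transition state, and the path treated here is the boat.

What would set the barrier? The forecaster reasoned that the bond between sulfur and carbon is long and weak, so the breaking side of the ring should give way easily. It reasoned that the pyridyl group on C3 should steady the developing thioketone, and that the transition state should share in this. Against that, the forecaster expected the boat arrangement to cost extra energy. It also thought that the most stable form of the reactant would have to twist before reacting, so the climb should count that as well.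

What of the geometry? The forecaster expected the breaking bond to stretch a good way past its normal length before giving way. The forming bond should still be long at that point, and it was expected to be somewhat the shorter of the two. Since both changes would be under way and neither complete, the forecaster concluded that the transition state should lie in the central region.

The first thing to know is whether a proper saddle point exists on this path. The optimised structure has a single imaginary frequency of 382i cm-1, and along the path the bonds change in one stage.

How long is the new bond there? The saddle point shows a C4-C1 distance of 2.21 Å at the transition state, against a C4-C1 distance of 1.55 Å at the product end of the path. On this distance, the blind forecast of 2.35 Å for C4-C1 at the transition state was 0.14 Å too long, which counts as a hit.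

And the bond that is given up? It starts with an S9-C2 distance of 1.85 Å at the reactant end of the path and reaches an S9-C2 distance of 2.42 Å at the transition state. The forecast of 2.50 Å for S9-C2 was 0.08 Å too long, which counts as a hit.

Lengths alone do not say how much bonding is left, and a measure has to be agreed: by bond order is meant the Wiberg bond order in the IAO basis, by charge the IAO charge, at B3LYP-D3(BJ)/def2-SVP. With it the calculation finds a bond order of 0.38 for C4-C1 at the transition state and a bond order of 0.42 for S9-C2. Around the rest of the ring stand a bond order of 1.36 for C3-S9, a bond order of 1.47 for C2-C8 and a bond order of 1.47 for C4-C3, and beside them a bond order of 1.46 for C8-C1. How far along is each change? C4-C1 stands at 39% of its change in bond order, and S9-C2 stands at 57% of its change in bond order. On average the two forming and breaking bonds stand at 48% of their change in bond order, with a synchronicity of 0.82 at the transition state. Concerning the place of the saddle point on the path, the blind forecast that the transition state would be central holds: the saddle point is central.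

Does charge move within the ring? Sulfur carries 0.10 e on S9 at the reactant end of the path and -0.06 e on S9 at the transition state.

What remains is the energy, and a convention is needed before any value can be read: the level is ωB97M-V/def2-TZVP//B3LYP-D3(BJ)/def2-SVP in the gas phase and the energies are given in electronic energy with zero-point energy, unless something else is named; a barrier is counted from the reactant at its lowest located minimum. The two sides of the reaction are separated by a reaction energy of 0.3 kcal/mol in electronic energy with zero-point energy between the separate, relaxed molecules of the two sides at ωB97M-V/def2-TZVP//B3LYP-D3(BJ)/def2-SVP in the gas phase. How high is the climb between them? The boat path has a barrier in electronic energy with zero-point energy above the reactant at its lowest located minimum at ωB97M-V/def2-TZVP//B3LYP-D3(BJ)/def2-SVP in the gas phase that comes to 31.9 kcal/mol. For that height, the blind forecast of 30.0 kcal/mol for the barrier in electronic energy with zero-point energy above the reactant at its lowest located minimum at ωB97M-V/def2-TZVP//B3LYP-D3(BJ)/def2-SVP in the gas phase was 1.9 kcal/mol too low, which counts as a hit.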